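The reactant, `CC(=O)[C:3]1=[CH:2][C@H:8](C)[C:9](=O)[O:7][CH2:5]1`, is a lactone with a six-membered ring, and the groups around that ring can be read directly from the drawing. An acetyl group sits on C3, and C3 carries the ring double bond to C2. Next to C2 stands C8, a stereocentre that bears a methyl group and is joined to the carbonyl carbon C9. C9 is bonded to the ring oxygen O7, and the methylene carbon C5 links O7 back to C3. With every reacting atom labelled, the step is drawn as `CC(=O)[C:3]1=[CH:2][C@H:8](C)[C:9](=O)[O:7][CH2:5]1>>CC(=O)[C:3](/[CH:2]=[CH:8]/C)=[CH2:5].O=[C:9]=[O:7]`. The products as drawn are the acetyl-bearing diene `C=C(/C=C/C)C(C)=O` and carbon dioxide, `O=C=O`.

The drawing also fixes the bookkeeping. C8-C9 breaks, and C5-O7 breaks. C8-C2 rises to a double bond, C3-C5 rises to a double bond, and O7-C9 rises to a double bond in the departing carbon dioxide. C2-C3 drops to a single bond.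

As drawn, from left to right, this step is a retro-hetero-Diels-Alder loss of carbon dioxide from a 3,6-dihydro-2-pyranone to a diene.

From the structures alone, one would expect a single cyclic flow of electrons around the ring. The forecaster expected no intermediate, since a lone break of either bond would leave a zwitterion or diradical of high energy. The forecaster reasoned that the polar ester bond C5-O7 would be the weaker of the two. The forecaster expected C8-C9 to resist stretching and to trail C5-O7 along the path. The forecaster judged the energy change to be near neutral because the products would include a stable small molecule and an extended conjugated system. A transition state near the middle of the path was expected from that. The forecaster thought the acetyl group on C3 would lower the barrier somewhat through conjugation with the developing diene. The forecaster also assumed that losing carbon dioxide from such a lactone would need considerable heating, and it inferred the height of the barrier from that.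

The discussion can now leave these expectations and follow the path from the reactant end. How many stages does the path have? The blind forecast that the path would run in one stage holds: the path has a single stage.

Two conventions govern what comes next. For the state of each bond, bond orders are Wiberg bond orders in the IAO basis. For every energy below, barriers are counted from the minimum at the reactant end of the path; unless something else is named they are given in electronic energy, in the gas phase, at B3LYP-D3(BJ)/def2-SVP.

The two breaking ring bonds are what to look at on the ascent: 26% into the stretch of the path in which the bonds change, the electronic energy at B3LYP-D3(BJ)/def2-SVP in the gas phase stands at 27.1 kcal/mol above the minimum at the reactant end of the path; C8-C9 is 1.66 Å long (bond order 0.81), C5-O7 is 1.86 Å long (0.67).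

Where does the transition state lie? The transition state comes at 49% of the stretch of the path in which the bonds change. The climb to that saddle point comes out as a barrier in electronic energy above the minimum at the reactant end of the path at B3LYP-D3(BJ)/def2-SVP in the gas phase that comes to 36.6 kcal/mol. Beside it stands a barrier in electronic energy above the minimum at the reactant end of the path at ωB97M-V/def2-TZVP//B3LYP-D3(BJ)/def2-SVP in the gas phase that comes to 42.1 kcal/mol. The blind forecast of 33.0 kcal/mol for the barrier in electronic energy above the minimum at the reactant end of the path at B3LYP-D3(BJ)/def2-SVP in the gas phase lies 3.6 kcal/mol under the calculated value. As to the placing of the saddle point, the blind forecast that the transition state would be central holds: judged by how far the bond changes have come, the transition state is central.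

Do the two breaking ring bonds change together or one after the other? The saddle point itself offers one view of the pair. At the transition state, C5-O7 is further along than C8-C9. Taken bond by bond, C5-O7 is half changed at 41% of the stretch of the path in which the bonds change, and C8-C9 is half changed at 52% of that stretch. Turning to the sequence, the blind forecast that C5-O7 would change before C8-C9 along the path has the numbers leaning in its favour: they put C5-O7 ahead, though not by enough on every measure for a firm call.

On the descent, the same two ring bonds remain the thing to read: 97% into the stretch of the path in which the bonds change, the electronic energy at B3LYP-D3(BJ)/def2-SVP in the gas phase stands at 15.3 kcal/mol above the minimum at the reactant end of the path; C8-C9 is 2.40 Å long (bond order 0.08), C5-O7 is 2.39 Å long (0.04). The point at 97% of that stretch is not the path's end: its energy stands 17.5 kcal/mol above the minimum at the product end of the path. The step as a whole has a reaction energy of -2.2 kcal/mol in electronic energy between the minima at the two ends of the path at B3LYP-D3(BJ)/def2-SVP in the gas phase.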